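Question: for one hetero-Diels-Alder saddle point, what does each further level of theory make of the barrier and of the reaction energy?

The ring of atoms in which the bonds change can be read off the labelled reaction `C/[CH:6]=[CH:5]/[CH:2]=[CH2:4].COC(OC)[CH:7]=[O:1]>>COC(OC)[C@H:7]1[C@H:6](C)[CH:5]=[CH:2][CH2:4][O:1]1`: at the saddle point, C4, C2, C5, C6, C7 and O1 stand in a ring of six reacting atoms. As drawn, from left to right, this step is a hetero-Diels-Alder reaction of a diene with a heterodienophile.

On the left stand the diene `[CH2:4]=[CH:2]/[CH:5]=[CH:6]/C`, whose C6 carries the methyl group and whose C4 is a methylene end, and the heterodienophile `COC([CH:7]=[O:1])OC`, whose C7 carries the dimethoxymethyl group. Two bonds form: C6-C7 and C4-O1. C7-O1 drops to a single bond, as do C6-C5 and C2-C4, while C5-C2 rises to a double bond. The product `COC(OC)[C@@H:7]1[O:1][CH2:4][CH:2]=[CH:5][C@H:6]1C` is a six-membered ring containing O1, with its remaining double bond between C5 and C2. The transition state is exo, the reference group being the dimethoxymethyl group.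

The saddle point and the minima on both sides were optimised at B3LYP-D3(BJ)/def2-SVP, and every other level is a single point on those structures. What does going to each of those levels do to the barrier, and what values result?

The setting, unless another is named: electronic energy, B3LYP-D3(BJ)/def2-SVP, the gas phase, with a barrier measured from the separated molecules. The opening level to take keeps the basis set of the geometry's own level. From B3LYP-D3(BJ)/def2-SVP to B3LYP/def2-SVP//B3LYP-D3(BJ)/def2-SVP the barrier, counted from the separated molecules, rises by 9.9 kcal/mol; both barriers are in electronic energy in the gas phase. The next level brings in a second basis set. From B3LYP-D3(BJ)/def2-SVP to B3LYP-D3(BJ)/6-31G(d)//B3LYP-D3(BJ)/def2-SVP the barrier, counted from the separated molecules, moves by 0.0 kcal/mol: the two values count as about the same; both barriers are in electronic energy in the gas phase. The remaining level pairs another functional with that second basis set. From B3LYP-D3(BJ)/def2-SVP to M06-2X/6-31G(d)//B3LYP-D3(BJ)/def2-SVP the barrier, counted from the separated molecules, rises by 1.9 kcal/mol; both barriers are in electronic energy in the gas phase.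

As for the barriers themselves, one set of structures, the saddle point and the minima on both sides as optimised at B3LYP-D3(BJ)/def2-SVP, gives a barrier in electronic energy above the separated molecules in the gas phase of 17.4 kcal/mol at B3LYP-D3(BJ)/def2-SVP, 27.3 kcal/mol at B3LYP/def2-SVP, 17.4 kcal/mol at B3LYP-D3(BJ)/6-31G(d) and 19.3 kcal/mol at M06-2X/6-31G(d).

Now the reaction energies, taken in the same order of levels. For the step from the two molecules to the ring, the calculation finds a reaction energy that comes to -29.0 kcal/mol in electronic energy between the separate, relaxed molecules of the two sides at B3LYP-D3(BJ)/def2-SVP in the gas phase. Beside it stands a reaction energy that comes to -20.9 kcal/mol in electronic energy between the separate, relaxed molecules of the two sides at B3LYP/def2-SVP//B3LYP-D3(BJ)/def2-SVP in the gas phase. The second basis set brings a reaction energy that comes to -28.0 kcal/mol in electronic energy between the separate, relaxed molecules of the two sides at B3LYP-D3(BJ)/6-31G(d)//B3LYP-D3(BJ)/def2-SVP in the gas phase. The series closes with a reaction energy that comes to -35.4 kcal/mol in electronic energy between the separate, relaxed molecules of the two sides at M06-2X/6-31G(d)//B3LYP-D3(BJ)/def2-SVP in the gas phase.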